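What has to be known before anything can be said about these four paths? Start with the drawings. The diene `C[C:6](=[CH2:8])[C:2](F)=[CH2:3]` carries a fluorine on C2 and a methyl group on C6, and its two ends, C3 and C8, are methylene carbons. C3 therefore sits next to the fluorine-bearing carbon, and C8 next to the methyl-bearing one. The imine `C/[N:5]=[CH:9]/C1CC1` carries a methyl group on N5 and a cyclopropyl group on C9.

Which end of the imine meets which end of the diene? Two answers exist. One runs `C[C:6](=[CH2:8])[C:2](F)=[CH2:3].C/[N:5]=[CH:9]/C1CC1>>C[C:6]1=[C:2](F)[CH2:3][N:5](C)[C@@H:9](C2CC2)[CH2:8]1`, and in paths 1 and 2 the new bonds are C8-C9 and C3-N5. The other gives `C[C:6]1=[C:2](F)[CH2:3][C@H:9](C2CC2)[N:5](C)[CH2:8]1`, and in paths 3 and 4 the new bonds are C3-C9 and C8-N5. In all four, C9-N5, C2-C3 and C6-C8 drop to single bonds and C6-C2 rises to a double bond. Within each pair the bonds are the same, and only the name of the transition state tells the members apart: paths 1 and 3 are endo, paths 2 and 4 exo.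

What could be guessed from the drawings alone? The forecaster reasoned that the fluorine on C2 would push electron density toward C3. It thought that C3 should then seek the electrophilic C9 in paths 3 and 4. It argued that paths 1 and 2 would bring the nitrogen lone pair up beside the fluorine and would leave C8 as the weaker nucleophile to make the carbon-carbon bond. The forecaster judged that paths 3 and 4 would lie below paths 1 and 2. It reasoned that the cyclopropyl group would gain little from lying over the diene. It expected that the exo path would lie lower in each pair.

Unless something else is named, an energy here is an electronic energy at ωB97M-V/def2-TZVP on geometries from B3LYP-D3(BJ)/def2-SVP in the gas phase and a barrier is counted from the separated molecules. The blind forecast that the barriers would rise in the order path 4, path 3, path 2 and path 1 holds as far as the calculation tells them apart: in rising order of the barrier in electronic energy above the separated molecules at ωB97M-V/def2-TZVP//B3LYP-D3(BJ)/def2-SVP in the gas phase: path 4, 25.4 kcal/mol; path 3, 27.7 kcal/mol, and path 2, 27.9 kcal/mol, about the same; path 1, 30.2 kcal/mol.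

Now the pair that shares C3-C9 and C8-N5. Path 4 is favoured over path 3, of the paths computed, and the barrier in electronic energy above the separated molecules at ωB97M-V/def2-TZVP//B3LYP-D3(BJ)/def2-SVP in the gas phase of path 3 lies 2.3 kcal/mol above that of path 4. Paths 2 and 4 share the name exo and differ in their bonds. The barrier in electronic energy above the separated molecules at ωB97M-V/def2-TZVP//B3LYP-D3(BJ)/def2-SVP in the gas phase of path 4 lies 2.5 kcal/mol below that of path 2.

The next thing to know is the shape of each saddle point. Bond orders are Wiberg bond orders in the IAO basis, at B3LYP-D3(BJ)/def2-SVP. How far have the new bonds come, beginning with path 2? Its saddle point shows lengths of 2.54 Å for C8-C9 and 1.84 Å for C3-N5 at the transition state of path 2, with a synchronicity of 0.64 at the transition state of path 2. Are the two new bonds equally advanced there? C3-N5 is further along than C8-C9 at the transition state of path 2, and on average the two forming bonds stand at 39% of their change in bond order at the transition state of path 2. The transition state of path 2 is early.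

Path 3 comes next, with lengths of 2.23 Å for C3-C9 and 2.00 Å for C8-N5 at the transition state of path 3 and a synchronicity of 0.91 at the transition state of path 3. The transition state of path 3 is central, and on average the two forming bonds stand at 42% of their change in bond order at the transition state of path 3.

What of path 1, which makes the bonds of path 2 through an endo transition state? It has lengths of 2.18 Å for C8-C9 and 2.04 Å for C3-N5 at the transition state of path 1 and a synchronicity of 0.96 at the transition state of path 1. C3-N5 and C8-C9 are about equally far along at the transition state of path 1. The transition state of path 1 is central, and on average the two forming bonds stand at 42% of their change in bond order at the transition state of path 1.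

Path 4 remains, and its saddle point has lengths of 2.61 Å for C3-C9 and 1.83 Å for C8-N5 at the transition state of path 4 and a synchronicity of 0.59 at the transition state of path 4. C8-N5 is further along than C3-C9 at the transition state of path 4. The transition state of path 4 is early, and on average the two forming bonds stand at 39% of their change in bond order at the transition state of path 4.

And the other end of each path, where the ring stands finished? In rising order of the reaction energy in electronic energy between the separate, relaxed molecules of the two sides at ωB97M-V/def2-TZVP//B3LYP-D3(BJ)/def2-SVP in the gas phase: path 3, -32.9 kcal/mol, and path 4, -32.9 kcal/mol, and path 2, -32.7 kcal/mol, about the same; path 1, -31.4 kcal/mol.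

One check remains on paths 3 and 4. Path 4 shows an 18.9 kcal/mol barrier in electronic energy above the separated molecules at B3LYP-D3(BJ)/def2-SVP in the gas phase on path 4. Path 3 shows a 21.0 kcal/mol barrier in electronic energy above the separated molecules at B3LYP-D3(BJ)/def2-SVP in the gas phase on path 3.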